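`CO[C:1]1=[C:2](O[Si](C)(C)C)[CH2:5][C:3](=O)[O:9][CH2:4]1>>CO[C:1]([C:2](O[Si](C)(C)C)=[CH2:5])=[CH2:4].O=[C:3]=[O:9]`

`CO[C:1]1=[C:2]([Si](C)(C)C)[CH2:5][C:3](=O)[O:9][CH2:4]1>>CO[C:1]([C:2]([Si](C)(C)C)=[CH2:5])=[CH2:4].O=[C:3]=[O:9]`

Read from left to right, both reactions drawn here are of one class: each is a retro-hetero-Diels-Alder loss of carbon dioxide from a 3,6-dihydro-2-pyranone to a diene.

The single change between the two starting materials is the group on C2: the trimethylsiloxy member has silicon joined to C2 through an oxygen, and the trimethylsilyl member has silicon directly on C2. The rest of the two drawings is the same. Each starting material is a six-membered cyclic ester with one double bond in the ring. The ring runs C1, C2, C5, C3, O9, C4 and back to C1. C1 and C2 carry the double bond, C1 also bears a methoxy group, C3 is the carbonyl carbon, and C4 and C5 are methylene carbons. In both reactions, two ring bonds break: C5-C3 and C4-O9. No bond forms between atoms that start unbonded. C5-C2 rises to a double bond, C1-C4 rises to a double bond, and C2-C1 drops to a single bond. O9-C3 rises to a double bond. C2, which carries the varied group, keeps all its neighbours and is directly bonded to C5, one end of a breaking bond. The products are carbon dioxide, made up of C3, O9 and the carbonyl oxygen, and a diene with methylene ends at C4 and C5, the methoxy group on C1 and the member's group on C2.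

Two barriers that lie 1.0 kcal/mol or less apart count as too close to call; a barrier means, for both members, the height above the reactant at its lowest located minimum; the geometries come from B3LYP-D3(BJ)/def2-SVP for both levels; the numbers compared are electronic energies in the gas phase.

The barriers at M06-2X/def2-TZVP are 38.7 kcal/mol for the trimethylsiloxy member and 46.7 kcal/mol for the trimethylsilyl member: the two lie 8.0 kcal/mol apart, and the trimethylsiloxy member has the lower barrier.

At ωB97M-V/def2-TZVP the calculation gives 36.6 kcal/mol for the trimethylsiloxy member and 45.1 kcal/mol for the trimethylsilyl member; the trimethylsiloxy member's is the lower by 8.5 kcal/mol.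

Set against M06-2X/def2-TZVP, ωB97M-V/def2-TZVP moves the trimethylsiloxy member's barrier by -2.1 kcal/mol and the trimethylsilyl member's by -1.6 kcal/mol; with its sign, as the trimethylsilyl member's barrier less the trimethylsiloxy member's, the gap reads +8.0 kcal/mol and then +8.5 kcal/mol: a move of 0.5 kcal/mol.

For the 387 pairs counted in this class, which 306 reactions make up, 1.5 kcal/mol is the median size of a barrier's move and 0.2 kcal/mol that of a gap's; eight of ten gaps move by 0.4 kcal/mol or less; of the 255 pairs whose gap is called at M06-2X/def2-TZVP, the order at ωB97M-V/def2-TZVP is the same in 243, the reverse in none and too close to call in 12; this pair is one of those counted.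

Where a further pair of the class comes in, the gap at M06-2X/def2-TZVP carries over to ωB97M-V/def2-TZVP as it is, within 0.4 kcal/mol in eight cases of ten; the barriers themselves move at least twice as far: 1.5 kcal/mol in the median against 0.2 kcal/mol; these numbers are on the change of level alone, not on how true either level is.

For this pair the gap's move is 0.5 kcal/mol: beyond the 0.4 kcal/mol that covers eight cases of ten; the trimethylsiloxy member has the lower barrier at M06-2X/def2-TZVP and at ωB97M-V/def2-TZVP alike: the order holds.

How often such an estimate holds was counted on some computed cases of the class; for further cases it may hold less often.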